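Question: which bonds are made and broken in `CC(C)Oc1cccc(-[c:3]2[n:9][s:4][c:5](=O)[o:7]2)c1>>CC(C)Oc1cccc([C:3]#[N+:9][S-:4])c1.O=[C:5]=[O:7]`, what barrier does this step have at two levels of theory, where does it stand among its class, and what allowance belongs on a next step of that class?

The step drawn here, read from left to right, is a loss of carbon dioxide from a 1,3,4-oxathiazol-2-one to a nitrile sulfide.

The bonds to be broken are C3-O7 and S4-C5, and no pair of atoms that stands apart in the reactant becomes bonded. The reactant is a five-membered heterocycle whose ring runs C3, N9, S4, C5, O7 and back to C3. C3 stands between N9 and O7 and carries a benzene ring on its outer side. That benzene ring has an isopropoxy group meta to the point of attachment, and neither takes part in the bond changes. S4 is the ring's sulfur, bonded to N9 and C5. C5 stands between S4 and O7 and carries an exocyclic carbonyl oxygen. O7 is the ring oxygen, bonded to C3 and C5. Breaking C3-O7 and S4-C5 cuts the ring in two places and divides its atoms between two molecules: C3, N9 and S4 stay in one, and C5 and O7 with the carbonyl oxygen form the other. In the open-chain product, C3-N9 is a triple bond, and C3 bears the benzene ring and N9. N9 carries a formal positive charge, and S4, now terminal with N9 as its one neighbour, carries a formal negative charge. In the carbon dioxide, C5-O7 rises to a double bond, and C5 bears two doubly bonded oxygens.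

Barriers from the reactant at its lowest located minimum, in electronic energy, in the gas phase, on geometries optimised at B3LYP-D3(BJ)/def2-SVP. From B3LYP-D3(BJ)/def2-SVP to ωB97M-V/def2-TZVP this step's barrier goes from 33.1 kcal/mol to 40.3 kcal/mol: by +7.2 kcal/mol. For that change the class's median is +7.5 kcal/mol over 97 steps computed alike; eight of ten lie between +6.5 kcal/mol and +8.0 kcal/mol; this step lies inside that span. In eight of ten or more of these steps the class's median, added to the barrier at B3LYP-D3(BJ)/def2-SVP, gave the barrier at ωB97M-V/def2-TZVP to within 1.0 kcal/mol: on a next step of the class computed alike allow for that much. Tried on this step: 40.6 kcal/mol expected, 40.3 kcal/mol found at ωB97M-V/def2-TZVP: off by 0.3 kcal/mol, inside the allowance.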